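`CO[C@H]1[C@H](C=O)[C@@H:6]2[CH:5]=[N:1][C@H:9]1[N:4]=[N:3]2`

Two bonds have to break, C6-N3 and N4-C9, and none has to be made: `CO[C@H]1[C@H](C=O)[C@@H:6]2[CH:5]=[N:1][C@H:9]1[N:4]=[N:3]2>>CO[C@H]1[C@H](C=O)[CH:6]=[CH:5][N:1]=[CH:9]1.[N:3]#[N:4]`.

The step drawn here, read from left to right, is a retro-Diels-Alder loss of dinitrogen from the bridged adduct of an azine and an alkene or allene.

Take nothing on trust: read the labels. In the reactant, `CO[C@H]1[C@H](C=O)[C@@H:6]2[CH:5]=[N:1][C@H:9]1[N:4]=[N:3]2`, C6 and C9 are the two bridgehead carbons. Three bridges join them: N3 and N4 with a double bond between them, C5 and N1 with a double bond between them, and two unlabelled carbons bearing the methoxy and aldehyde groups. C5 is bonded to C6, and N1 to C9; N3 is bonded to C6, and N4 to C9. Cut C6-N3 and N4-C9 and the two nitrogens leave as `[N:3]#[N:4]`, while the remaining atoms make up `CO[C@@H]1[CH:9]=[N:1][CH:5]=[CH:6][C@H]1C=O`. That molecule has a single six-membered ring with one nitrogen in it, and the methoxy and aldehyde groups stand on neighbouring carbons. The double bonds have to move as well. C6-C5 rises to a double bond, C9-N1 rises to a double bond, and N1-C5 drops to a single bond. N3-N4 is drawn double in the reactant and triple in dinitrogen.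

A drawing gives no distance and no energy, and a sceptic accepts neither on its word. Those have to come from the calculation, along the path from the reactant end. What follows is electronic energy at B3LYP-D3(BJ)/def2-SVP in the gas phase, with each barrier counted from the minimum at the reactant end of the path, wherever nothing else is named. Charges are IAO charges and bond orders are Wiberg bond orders in the IAO basis.

Where, then, does the transition state lie? 26% of the stretch of the path in which the bonds change lies before the transition state. Look at C6, N3, N4 and C9: the point at 26% of the stretch of the path in which the bonds change has an electronic energy at B3LYP-D3(BJ)/def2-SVP in the gas phase of 6.3 kcal/mol above the minimum at the reactant end of the path, with 1.86 Å for C6-N3 (bond order 0.56), 1.76 Å for N4-C9 (0.62).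

How high is the climb to the transition state? The calculation gives a 6.3 kcal/mol barrier in electronic energy above the minimum at the reactant end of the path at B3LYP-D3(BJ)/def2-SVP in the gas phase, and beside it stands a 9.6 kcal/mol barrier in electronic energy above the minimum at the reactant end of the path at ωB97M-V/def2-TZVP//B3LYP-D3(BJ)/def2-SVP in the gas phase.

How far have the two breaking bonds moved by the transition state? At the transition state the two breaking bonds stand, on average, at 37% of their change in bond order; under 40% counts as early and over 60% as late, so it is early; the per cent of the stretch measures something else, the place on the way. Along the path the bonds change in one stage.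

Then how much remains of C6-N3 and N4-C9? The point at 76% of the stretch of the path in which the bonds change has an electronic energy at B3LYP-D3(BJ)/def2-SVP in the gas phase of 14.8 kcal/mol below the minimum at the reactant end of the path, with 2.34 Å for C6-N3 (bond order 0.10), 2.27 Å for N4-C9 (0.11).

The path goes on beyond the point at 76% of that stretch: the energy there is still 18.3 kcal/mol above the minimum at the product end of the path. The step as drawn carries a reaction energy of -33.1 kcal/mol in electronic energy between the minima at the two ends of the path at B3LYP-D3(BJ)/def2-SVP in the gas phase.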